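`C/[C:1](=[CH:2]/[C:8](C(F)(F)F)=[O:9])[O:4][Si:7](C)(C)C`

What does it take to make O9-Si7 and break O4-Si7 in `C/[C:1](=[CH:2]/[C:8](C(F)(F)F)=[O:9])[O:4][Si:7](C)(C)C>>C[C:1](/[CH:2]=[C:8](/C(F)(F)F)[O:9][Si:7](C)(C)C)=[O:4]`, and what barrier does that step have?

The step drawn here, read from left to right, is a 1,5-shift of a silyl group between the two oxygens of a silyl enol ether of a 1,3-dicarbonyl compound.

The reactant, `C/[C:1](=[CH:2]/[C:8](=[O:9])C(F)(F)F)[O:4][Si:7](C)(C)C`, holds one silicon atom, Si7, which is bonded to O4 and to three methyl groups. O4 is bonded to C1, which also carries a methyl group and is joined to C2 by a double bond. C2 bears one hydrogen and a single bond to C8. C8 is the carbonyl carbon of a trifluoromethyl ketone: it is double-bonded to O9 and carries the trifluoromethyl group. The chain O4, C1, C2, C8, O9 has five atoms with an oxygen at each end, and as drawn the silyl group stands on the O4 end. The double bond between C1 and C2 is drawn with O4 and C8 on the same side, and with the methyl group of C1 opposite C8.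

Six bonds change. O9-Si7 forms and O4-Si7 breaks, and these are the only two bonds made or broken. The other four connections stay in place and change in order: C8-C2 rises to a double bond, C1-O4 rises to a double bond, O9-C8 drops to a single bond, and C2-C1 drops to a single bond. The three methyl groups on Si7, the methyl group on C1, the hydrogen on C2 and the trifluoromethyl group on C8 all stay where they are drawn.

The product, `C[C:1](=[O:4])/[CH:2]=[C:8](\[O:9][Si:7](C)(C)C)C(F)(F)F`, is an isomer of the reactant and again a silyl enol ether, now with the silyl group on O9. C8 bears O9 and the trifluoromethyl group on its double bond to C2, with O9 and C1 on the same side, and C1 bears the methyl group and the carbonyl oxygen O4 of a methyl ketone.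

B3LYP-D3(BJ)/def2-SVP for energies, geometries and harmonic frequencies alike, an ideal gas at 298.15 K and 1 atm; in this class one molecule passes through the saddle point, and barriers count from the reactant at its lowest located minimum. The Gibbs free energy of activation is the electronic barrier plus the changes in zero-point energy and thermal enthalpy, plus the entropy term, which is minus the temperature times the change in entropy. A correction of +2.5 kcal/mol leads from 11.5 kcal/mol in electronic energy to 14.0 kcal/mol in free energy. One molecule keeps its translation and nearly all its rotation: the entropy term alone comes to +3.2 kcal/mol. Four in five of 106 counted reactions of the class show a correction from +0.4 kcal/mol to +2.2 kcal/mol, median +1.2 kcal/mol; here it lies over that range. Adding 1.2 kcal/mol to the electronic barrier of each of these reactions gave the one in free energy to within 1.0 kcal/mol in at least four cases in five: the margin to keep. Here: 11.5 kcal/mol plus 1.2 kcal/mol makes 12.7 kcal/mol, against 14.0 kcal/mol computed: 1.3 kcal/mol apart, outside the margin.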